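`[H]/[N:1]=[CH:5]\[C:2](=C)[CH2:4][NH2:7]`

Notes to self, starting with the ring. At the saddle point the reacting atoms form a ring of six atoms: N1, C5, C2, C4, N7 and H7. The reactant is `[H]/[N:1]=[CH:5]\[C:2](=C)[CH2:4][NH2:7]`. Its imine nitrogen N1 is double-bonded to C5, C5 is attached to C2, C2 carries an exocyclic methylene group and the C4 methylene group, and C4 bears the amine nitrogen N7 with H7 on it.

Reading the changes off the drawn structures: N1-H7 forms, N7-H7 breaks, C4-C2 breaks. C4-N7 rises to a double bond. C2-C5 rises to a double bond. C5-N1 drops to a single bond. The molecule splits into two products, `C=N` and `C=C=CN`. The whole labelled step is `[H]/[N:1]=[CH:5]\[C:2](=C)[CH2:4][NH2:7]>>[NH:7]=[CH2:4].C=[C:2]=[CH:5][NH2:1]`.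

The saddle point and the minima on both sides were optimised at B3LYP-D3(BJ)/def2-SVP in the gas phase. Every other level named below is a single point on those geometries.

Questions to keep in mind. How high is the barrier at the geometry's own level? How does the number move when the dispersion term is left out? What do the two levels with the other basis set give, for the barrier and for the reaction energy?

Convention before any energy: unless something else is named, an energy here is an electronic energy at B3LYP-D3(BJ)/def2-SVP in the gas phase, and a barrier is counted from the minimum at the reactant end of the path.

Barriers now, one level after another: the barrier in electronic energy above the minimum at the reactant end of the path in the gas phase, always with the saddle point and the minima on both sides as optimised at B3LYP-D3(BJ)/def2-SVP, comes to 57.9 kcal/mol at B3LYP-D3(BJ)/def2-SVP, 58.2 kcal/mol at B3LYP/def2-SVP, 63.0 kcal/mol at M06-2X/def2-TZVP and 64.7 kcal/mol at ωB97M-V/def2-TZVP.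

Reaction energies, same order of levels. The geometry's own level has a 32.0 kcal/mol reaction energy in electronic energy between the minima at the two ends of the path at B3LYP-D3(BJ)/def2-SVP in the gas phase. Leaving out the dispersion term, I get a 29.5 kcal/mol reaction energy in electronic energy between the minima at the two ends of the path at B3LYP/def2-SVP//B3LYP-D3(BJ)/def2-SVP in the gas phase. Next comes a 34.5 kcal/mol reaction energy in electronic energy between the minima at the two ends of the path at M06-2X/def2-TZVP//B3LYP-D3(BJ)/def2-SVP in the gas phase. The remaining level yields a 34.4 kcal/mol reaction energy in electronic energy between the minima at the two ends of the path at ωB97M-V/def2-TZVP//B3LYP-D3(BJ)/def2-SVP in the gas phase.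

Now the shifts of the barrier. On the dispersion term: at B3LYP-D3(BJ)/def2-SVP, in electronic energy, the D3(BJ) dispersion term moves the barrier, counted from the minimum at the reactant end of the path, by 0.4 kcal/mol, which counts as about the same. Then, set against B3LYP-D3(BJ)/def2-SVP, M06-2X/def2-TZVP//B3LYP-D3(BJ)/def2-SVP raises the barrier, counted from the minimum at the reactant end of the path, by 5.1 kcal/mol, both in electronic energy in the gas phase. Finally, set against B3LYP-D3(BJ)/def2-SVP, ωB97M-V/def2-TZVP//B3LYP-D3(BJ)/def2-SVP raises the barrier, counted from the minimum at the reactant end of the path, by 6.8 kcal/mol, both in electronic energy in the gas phase.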